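Forecast first, as retold from the blind reading of `C[NH:7][CH:4]=O.C=[CH:8][O:5]N>>C=[CH:8][NH:7]C.N[O:5][CH:4]=O`. The forecaster pictured a single exchange of two sigma bonds around a ring of four atoms. The forecaster reasoned that both bonds to be given up would be stiffened by lone-pair delocalisation. It reasoned that the amide link would surrender its stabilisation on cleavage, and that the products should recover only part of it. The forecaster concluded that the transition state should be late. It expected both breaking bonds to be stretched a long distance at that point, and it expected the vinyl carbon-oxygen bond to be stretched further than the amide bond. For the barrier the forecaster argued that a ring of four should give poor orbital overlap. It thought the amide nitrogen would be a weak nucleophile toward an unactivated vinyl carbon. The forecaster held that the methyl and amino groups would do little electronically. The forecaster expected a very high barrier for these reasons.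

What I can read off the drawings myself. The reactants are `C[NH:7][CH:4]=O` and `C=[CH:8][O:5]N`, the products `C=[CH:8][NH:7]C` and `N[O:5][CH:4]=O`. N7-C8 forms and C4-O5 forms. C8-O5 breaks and N7-C4 breaks. The four labelled atoms N7, C4, O5 and C8 make up the ring of the transition state. N7 carries a methyl group and a hydrogen on both sides. O5 keeps its amino group on both sides.

Now the geometry. The saddle point from the calculation shows N7-C8 at 1.77 Å and C4-O5 at 1.91 Å and C8-O5 at 1.76 Å and N7-C4 at 1.51 Å at the transition state. Comparing the two bonds to O5, C8-O5 at the transition state, 1.76 Å, is shorter than C4-O5, 1.91 Å.

A note on definitions for the next numbers: bond orders are Wiberg bond orders in the IAO basis and charges are IAO charges, at B3LYP-D3(BJ)/def2-SVP on the data set's geometries. For the two breaking bonds the calculation gives this comparison: the bond order of N7-C4 at the transition state, 0.86, is larger than that of C8-O5, 0.52. For the two forming bonds, the bond order of N7-C8 at the transition state, 0.59, is larger than that of C4-O5, 0.35. On how much of its change each bond at C8 has made: N7-C8 has made 50% of its change in bond order at the transition state, and C8-O5 has made 51% of its change in bond order. The two bonds at C4 come next: C4-O5 has made 31% of its change in bond order, and N7-C4 has made 31% of its change in bond order. Averaged over the ring, the four forming and breaking bonds have made 41% of their change in bond order on average. Between the two breaking bonds, C8-O5 is further along than N7-C4 at the transition state. The charges the calculation gives around the ring are C4 with a charge of 0.32 e at the transition state, O5 with a charge of -0.35 e and N7 with a charge of -0.19 e.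

Then the energies. Convention for my notes: energies are given in electronic energy at B3LYP-D3/TZVP in the gas phase, unless something else is named, and a barrier is counted from the separate reactants, each as the data set optimised it on its own. The energies are the RGD1 data set's own, at B3LYP-D3/TZVP; the set assigned the saddle point to this reaction with a trained classifier and reports no path followed from it at a DFT level; bond orders and charges are ours, at B3LYP-D3(BJ)/def2-SVP on the data set's geometries. The calculation gives a 62.7 kcal/mol barrier in electronic energy at B3LYP-D3/TZVP in the gas phase (above the separate reactants, each as the data set optimised it on its own). Between the two sides it gives a reaction energy of 2.9 kcal/mol in electronic energy at B3LYP-D3/TZVP in the gas phase (between the molecules of the two sides, each as the data set optimised it on its own). For the back reaction it gives a 59.8 kcal/mol reverse barrier in electronic energy at B3LYP-D3/TZVP in the gas phase (above the separate products, each as the data set optimised it on its own).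

Verdicts, item by item. On the height: the blind forecast of 66.0 kcal/mol for the barrier in electronic energy at B3LYP-D3/TZVP in the gas phase (above the separate reactants, each as the data set optimised it on its own) came out 3.3 kcal/mol too high. On where the transition state lies: the blind forecast that the transition state would be late does not hold: the transition state is central. On the vinyl carbon-oxygen bond: the blind forecast of 1.95 Å for C8-O5 at the transition state came out 0.19 Å too long. On the amide bond: the forecast of 1.85 Å for N7-C4 came out 0.34 Å too long.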